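On seeing the two structures, the forecaster thought of a cycloaddition in which a three-nitrogen unit would add across an isolated carbon-carbon double bond. The structures are `C=CC[N:3]=[N+:1]=[N-:9]` and `[CH2:4]=[C:7](C)C`, and the ring compound to be made is `C=CC[N:3]1[CH2:4][C:7](C)(C)[N:9]=[N:1]1`. Read off the drawing, N3 is the nitrogen that carries the allyl group, N1 is the middle nitrogen and N9 is the terminal one. C4 is the methylene end of the alkene and C7 is the carbon with the two methyl groups. N3-C4 forms and N9-C7 forms, and the product as drawn holds a ring of five atoms.

Which of the new bonds would be tighter at the saddle point? The forecaster reasoned that the two methyl groups would push the alkene's highest occupied orbital toward C4. It reasoned, mistakenly, that N3 would carry the larger share of the accepting orbital of the nitrogen unit (in an azide that share lies on the terminal nitrogen, here N9). N3-C4 was therefore expected to be the tighter contact. N9-C7 was expected to stay noticeably longer, since that bond would have to close at the carbon that carries both methyl groups.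

How high would the climb be? The forecaster argued that the nitrogen unit would have to bend and that the alkene would have to pyramidalise before bonding could pay anything back. It thought that alkyl donation would help the alkene only mildly, and that the methyl groups would add something to the cost. The forecaster judged that a strongly exothermic reaction with two long forming bonds should have an early transition state.

Now to the calculation, and to names for the two molecules: partner A is `C=CC[N:3]=[N+:1]=[N-:9]`, which bears N1, N3 and N9, and partner B is `[CH2:4]=[C:7](C)C`, which bears C4 and C7. On the course of the reaction, the path has a single stage, and the reacting atoms form a ring of five atoms at the saddle point, which has a single imaginary frequency of 393i cm-1.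

The contact at the methylene end comes up as the opening question of geometry. The optimised saddle point has N3-C4 at 2.16 Å at the transition state. On that distance, the forecast of 2.12 Å for N3-C4 is 0.04 Å shorter than the calculated value and counts as a hit.

Then the contact at the dimethyl carbon. Here the structure shows N9-C7 at 2.18 Å. The forecast of 2.42 Å for N9-C7 is 0.24 Å longer than the calculated value. Set side by side, N3-C4 at the transition state, 2.16 Å, and N9-C7, 2.18 Å, are about the same.

What does it cost to bring the two molecules into these shapes? A convention is needed for the energies: the level is ωB97M-V/def2-TZVP//B3LYP-D3(BJ)/def2-SVP in the gas phase and the energies are given in electronic energy, unless something else is named; a barrier is counted from the separated molecules. Bending the nitrogen unit takes 22.2 kcal/mol of electronic energy to distort partner A into its transition-state shape at B3LYP-D3(BJ)/def2-SVP in the gas phase. The alkene needs 7.8 kcal/mol of electronic energy to distort partner B into its transition-state shape at B3LYP-D3(BJ)/def2-SVP in the gas phase. Against these stands an electronic interaction energy of -14.9 kcal/mol between the two distorted partners at the transition state at B3LYP-D3(BJ)/def2-SVP in the gas phase.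

How high is the barrier itself? It depends on the functional: with the saddle point and the minima on both sides kept as optimised at B3LYP-D3(BJ)/def2-SVP, the barrier in electronic energy above the separated molecules in the gas phase comes to 15.0 kcal/mol at B3LYP-D3(BJ)/def2-SVP, 22.2 kcal/mol at B3LYP/6-31G(d), 18.9 kcal/mol at PBE0-D3(BJ)/def2-TZVP, 21.0 kcal/mol at ωB97X-D/6-311+G(d,p) and 21.9 kcal/mol at ωB97M-V/def2-TZVP. For the value named at the end of that series, the blind forecast of 22.0 kcal/mol for the barrier in electronic energy above the separated molecules at ωB97M-V/def2-TZVP//B3LYP-D3(BJ)/def2-SVP in the gas phase lies 0.1 kcal/mol over the calculated value and counts as a hit.

Where does the path end in energy? The computed result is a reaction energy of -32.4 kcal/mol in electronic energy between the separate, relaxed molecules of the two sides at ωB97M-V/def2-TZVP//B3LYP-D3(BJ)/def2-SVP in the gas phase.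

How far have the bonds come at the top? A word on terms: by bond order is meant the Wiberg bond order in the IAO basis, by charge the IAO charge, at B3LYP-D3(BJ)/def2-SVP. By this measure N3-C4 has covered 33% of the way to its product bond order at the transition state, and N9-C7 has covered 34% of the way to its product bond order. The alkene bond keeps a C4-C7 bond order of 1.53. As to the place of the saddle point on the path, the blind forecast that the transition state would be early holds: this is an early transition state.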